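The methoxymethyl member: `Br[C:2]([CH:1]=[CH2:8])=[CH2:5].COC[CH:9]=[O:3]>>COC[C@H:9]1[CH2:5][C:2](Br)=[CH:1][CH2:8][O:3]1`

The cyclopropyl member: `Br[C:2]([CH:1]=[CH2:8])=[CH2:5].C1CC1[CH:9]=[O:3]>>Br[C:2]1=[CH:1][CH2:8][O:3][C@@H:9](C2CC2)[CH2:5]1`

The two reactions drawn here belong to one class: read from left to right, each is a hetero-Diels-Alder reaction of a diene with a heterodienophile.

The diene stays the same in both: a butadiene with its carbons in the order C5, C2, C1, C8 and a bromine on C2, so C5 and C8 are the two methylene ends. The partner is an aldehyde in both, with C9 double-bonded to O3 and one hydrogen on C9. Two bonds form in each reaction: C5-C9 and C8-O3. No bond breaks outright. C5-C2 drops to a single bond, C1-C8 drops to a single bond, and C9-O3 drops to a single bond, while C2-C1 rises to a double bond. The one change is the group on C9, and C9 is an end of the new bond C5-C9, so that group sits directly on a reacting atom. In the methoxymethyl member it is a methylene carbon carrying an ether oxygen, which carries a methyl. In the cyclopropyl member it is a three-carbon ring joined to C9 through one ring carbon. Each product is a six-membered ring of O3, C9, C5, C2, C1 and C8, a dihydropyran. Bromine stays on C2, now in the ring double bond C2-C1, and C9 keeps its group next to O3.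

Which barrier is the lower is said only for gaps over 1.0 kcal/mol; all barriers here are electronic energies in the gas phase; the zero of both barriers is the separated molecules; one set of geometries, from B3LYP-D3(BJ)/def2-SVP, serves both levels. For the methoxymethyl member the barrier at M06-2X/def2-TZVP is 24.7 kcal/mol, for the cyclopropyl member it is 28.9 kcal/mol: the two lie 4.2 kcal/mol apart, and the methoxymethyl member has the lower barrier. At ωB97M-V/def2-TZVP, the methoxymethyl member has a barrier of 24.5 kcal/mol and the cyclopropyl member one of 28.7 kcal/mol; between the two lies a gap of 4.2 kcal/mol, the methoxymethyl member being the lower. Between M06-2X/def2-TZVP and ωB97M-V/def2-TZVP the two barriers move by -0.2 kcal/mol (the methoxymethyl member) and -0.2 kcal/mol (the cyclopropyl member): taken as the cyclopropyl member's barrier less the methoxymethyl member's, the gap is +4.2 kcal/mol before the change and after, no move to the tenth. Over 527 counted pairs, made of 530 reactions of this class, 0.5 kcal/mol is the median size of a barrier's move and 0.2 kcal/mol that of a gap's; eight of ten gaps move by 0.4 kcal/mol or less; where the gap is called at M06-2X/def2-TZVP, in 379 pairs, the order holds at ωB97M-V/def2-TZVP in 361, turns in none and is too close to call in 18; this pair is among those counted. If a further pair of this class is in question, the gap at ωB97M-V/def2-TZVP is usually found within 0.4 kcal/mol of the gap at M06-2X/def2-TZVP; a single barrier is another matter: its median move, 0.5 kcal/mol, is at least twice the gap's, 0.2 kcal/mol; none of these numbers says how accurate either level is. Here the gap moves by 0.0 kcal/mol and so lies within the 0.4 kcal/mol that eight of ten keep; the order of the two holds, with the methoxymethyl member the lower at M06-2X/def2-TZVP as at ωB97M-V/def2-TZVP.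

How often such an estimate holds was counted on some computed cases of the class; for further cases it may hold less often.

The members are compared by their exo transition states, and the endo ones are left out.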